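A hydrogen sits on each end of the three-atom chain in `[CH:5]#[N+:9][NH-:6]`, and an oxazole ring sits on the carbonyl carbon of `c1coc([CH:1]=[O:7])n1`. The step as drawn is `[CH:5]#[N+:9][NH-:6].c1coc([CH:1]=[O:7])n1>>c1coc([C@@H:1]2[NH:6][N:9]=[CH:5][O:7]2)n1`. The step drawn here, read from left to right, is a 1,3-dipolar cycloaddition of a nitrile imine to a carbonyl group.

In the nitrile imine, C5 carries one hydrogen and is joined to N9 by a triple bond. N9 is the central atom of the chain; it carries no hydrogen and a formal positive charge. N6, the other end of the chain, carries one hydrogen and a formal negative charge, and a single bond joins it to N9. In the aldehyde, C1 is doubly bonded to O7 and carries one hydrogen as well as the ring. The ring is attached through its carbon between the ring oxygen and the ring nitrogen, so each of these two ring atoms stands two bonds from C1. The two remaining ring carbons each carry one hydrogen, and the ring appears in none of the bond changes of this step.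

Two bonds form. C5-O7 is a new bond, from the carbon end of the chain to the carbonyl oxygen. N6-C1 is the other new bond, from the nitrogen end of the chain to the carbonyl carbon. C5-N9 drops to a double bond, and O7-C1 drops to a single bond. The drawn product `[CH:5]1=[N:9][NH:6][C@@H:1](c2ncco2)[O:7]1` is neutral and holds a new five-membered ring, closed by the two new bonds. C1 now bears four different groups: hydrogen, the oxazole ring, O7 and N6.

Gas phase, electronic energies, barriers from the separated molecules; the geometries come from B3LYP-D3(BJ)/def2-SVP. The barrier of this step: 3.5 kcal/mol at B3LYP-D3(BJ)/def2-SVP; 4.8 kcal/mol at ωB97M-V/def2-TZVP; the move, +1.3 kcal/mol. Its class, 35 steps computed alike, has a median of +2.4 kcal/mol for that change, with eight of ten from +1.5 kcal/mol to +4.5 kcal/mol: this step lies under the lower end of that span. The barrier at B3LYP-D3(BJ)/def2-SVP with the class's median added came within 2.1 kcal/mol of the barrier at ωB97M-V/def2-TZVP in eight of ten or more of these steps: allow for as much on a next step of the class. This step's own sum, 5.9 kcal/mol, misses its barrier at ωB97M-V/def2-TZVP by 1.1 kcal/mol: within the allowance; the allowance is the longer of the span's two sides, so a step beyond the span's nearer end can still lie within the allowance; taken as it is, the barrier at B3LYP-D3(BJ)/def2-SVP misses that at ωB97M-V/def2-TZVP by 1.3 kcal/mol; this step is one of the 35 steps counted.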